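`CC(C)(C)[C:4]1=[C:5](C(=O)C(F)(F)F)[C:10](=[O:7])[C:3](=[O:6])[O:9]1>>CC(C)(C)[C:4]([C:5](C(=O)C(F)(F)F)=[C:10]=[O:7])=[O:9].[C-:3]#[O+:6]`

`CC(=O)[C:5]1=[C:4](C(C)(C)C)[O:9][C:3](=[O:6])[C:10]1=[O:7]>>CC(=O)[C:5]([C:4](C(C)(C)C)=[O:9])=[C:10]=[O:7].[C-:3]#[O+:6]`

The two reactions shown share their class: either one, taken from left to right as drawn, is a loss of carbon monoxide from a furan-2,3-dione to an alpha-oxoketene.

The single change between the two structures is the group on C5: a trifluoroacetyl group in the trifluoroacetyl member, an acetyl group in the acetyl member. On the left-hand side of each reaction stands one molecule, a five-membered ring of O9, C3, C10, C5 and C4. C3 bears the oxygen O6 outside the ring, C10 bears the oxygen O7 outside the ring, C4 bears a tert-butyl group, and C4 and C5 share the ring double bond. On the right-hand side stand two molecules: carbon monoxide, made of C3 and O6, and an open chain in which C4 is a ketone carbon and C5 carries the ketene unit of C10 and O7. Two bonds are gone in both members: O9-C3 and C3-C10. No pair of atoms is newly joined on the right-hand side; its new bonds are multiple bonds between atoms already bonded. O9-C4 rises to a double bond, C10-C5 rises to a double bond, C3-O6 rises to a triple bond, and C5-C4 drops to a single bond. The changed group is bonded to C5 on both sides, through its carbonyl carbon, and C5 is itself an atom whose bonds change. The three fluorine atoms of the one group and the three hydrogen atoms of the other stand three bonds from C5.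

Both reaction energies are defined alike: the difference between the separate, relaxed molecules of the two sides, with the left-hand side subtracted; two reaction energies within 1.0 kcal/mol of each other are too close to call; otherwise the more negative one is named as the lower; what is compared throughout is the electronic reaction energy at B3LYP-D3(BJ)/def2-SVP; in the solvent model no structure is relaxed again: reactants and products stand as optimised in the gas phase. In the gas phase the reaction energy of the trifluoroacetyl member is 19.7 kcal/mol and that of the acetyl member 20.8 kcal/mol; the trifluoroacetyl member's reaction energy is the lower of the two, by 1.1 kcal/mol. Taken in a conductor-like polarizable continuum model of toluene, the reaction energy is 21.4 kcal/mol in the trifluoroacetyl member's case and 21.2 kcal/mol in the acetyl member's; neither is named as the lower, since 0.2 kcal/mol is too close to call. Subtracting the trifluoroacetyl member's reaction energy from the acetyl member's gives the energy of a formal exchange: the acetyl member's reaction forwards, the trifluoroacetyl member's backwards. Putting the conductor-like model of toluene in place of the gas phase shifts the trifluoroacetyl member's reaction energy by +1.7 kcal/mol and the acetyl member's by +0.4 kcal/mol: the difference goes from +1.1 kcal/mol to -0.2 kcal/mol, a change of 1.3 kcal/mol. Within the class (341 counted pairs from 235 reactions), signs aside, the median is 0.9 kcal/mol for a reaction energy's shift and 0.2 kcal/mol for a difference's change, and 0.5 kcal/mol bounds the change in eight pairs out of ten; a lower member can be named in the gas phase in 196 pairs: in the conductor-like model of toluene the same member is lower in 190, the other in none, and the call is too close in 6; that count includes this pair. In the case of one more pair from this class, no correction is applied: the difference in the gas phase is taken over in the conductor-like model of toluene, and eight times out of ten that misses by 0.5 kcal/mol or less; the lower member stays the lower in 190 of 196 pairs that can be ranked; for a single reaction energy the median shift is 0.9 kcal/mol, two times the difference's 0.2 kcal/mol or more; the accuracy of the continuum model is not what these counts test. Carried over unchanged, this pair's difference would be off by 1.3 kcal/mol, outside the 0.5 kcal/mol allowed; the trifluoroacetyl member lies lower in the gas phase, while in the conductor-like model of toluene no lower member can be named.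

How often such an estimate holds was counted on some computed cases of the class; for further cases it may hold less often.

With the geometries unchanged, a better level, ωB97M-V/def2-TZVP, gives gas-phase reaction energies of +11.1 kcal/mol for the trifluoroacetyl member and +12.4 kcal/mol for the acetyl member.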